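`COC[C:4]1=[CH:1][C:6](=O)[C@@H:9]1C#N`

Notes on the four-membered ring, read off the drawing. C9 carries one hydrogen and the cyano group and is the stereocentre; its ring neighbours are the carbonyl carbon C6 and C4. C4 carries the methoxymethyl group and is joined by the ring double bond to C1, which carries one hydrogen and is also bonded to C6. The step as drawn is `COC[C:4]1=[CH:1][C:6](=O)[C@@H:9]1C#N>>COC/[C:4]([CH:1]=[C:6]=O)=[CH:9]\C#N`. The step drawn here, read from left to right, is an electrocyclic ring opening of a cyclobutenone to a vinylketene. Now the bonds. C6-C9 breaks and the ring opens. C1-C4 drops to a single bond. C6-C1 rises to a double bond, and C4-C9 rises to a double bond. The product `COC/[C:4]([CH:1]=[C:6]=O)=[CH:9]\C#N` is an open chain: C6 now bears its oxygen and a double bond to C1, a ketene end, and C9 is an alkene carbon whose cyano group is drawn on the same side of the new C4-C9 double bond as the methoxymethyl group. On geometries from B3LYP-D3(BJ)/def2-SVP throughout: electronic energies in the gas phase, with barriers from the minimum at the reactant end of the path. At B3LYP-D3(BJ)/def2-SVP this step's barrier is 16.7 kcal/mol, at B3LYP-D3(BJ)/def2-TZVP 15.6 kcal/mol: a move by -1.1 kcal/mol. In its class, 96 steps computed alike, the same change comes to -1.4 kcal/mol in the median and to between -1.9 kcal/mol and -1.1 kcal/mol in eight of ten: this step lies at the upper edge of that span. For a next step of this class computed alike: add the class's median to the barrier at B3LYP-D3(BJ)/def2-SVP and allow for 0.5 kcal/mol: in eight of ten or more of these steps the sum lay that near the barrier at B3LYP-D3(BJ)/def2-TZVP. With nothing added this step's barriers at B3LYP-D3(BJ)/def2-SVP and at B3LYP-D3(BJ)/def2-TZVP lie 1.1 kcal/mol apart; adding the median gives 15.3 kcal/mol and leaves 0.3 kcal/mol: within the allowance. This step is one of the 96 steps counted.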